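In `CC/[N:2]=[C:5](\C)[O:7][C:9](=O)c1ccccc1Cl`, N2 carries an ethyl group and is drawn double-bonded to C5. C5 carries a methyl group and is joined to O7. O7 carries the acyl carbon C9, whose carbonyl sits on a benzene ring with a chlorine ortho to it. With labels, the whole step is `CC/[N:2]=[C:5](\C)[O:7][C:9](=O)c1ccccc1Cl>>CC[N:2]([C:5](C)=[O:7])[C:9](=O)c1ccccc1Cl`. As drawn, from left to right, this step is a Mumm rearrangement. N2-C9 forms and O7-C9 breaks, so the acyl group moves from O7 to N2. C5-O7 rises to a double bond, and C5-N2 drops to a single bond.

The forecaster pictured N2 attacking C9 through a tight ring of N2, C5, O7 and C9. It reasoned that this ring would force poor orbital alignment. The forecaster thought that the chlorine would make C9 more electrophilic, and it thought that a twist of the aryl ring would add to this. It also expected the ethyl group to make N2 a slightly better nucleophile. The forecaster judged the tight ring against the activated acyl group to reach its barrier. The forecaster argued that amide-type bonding in the product would be stronger than the arrangement in the reactant, so the product should lie below the reactant.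

The setting, unless another is named: electronic energy, ωB97M-V/def2-TZVP//B3LYP-D3(BJ)/def2-SVP, the gas phase, with a barrier measured from the reactant at its lowest located minimum. The climb to the saddle point comes out as a 17.9 kcal/mol barrier above the reactant at its lowest located minimum, in electronic energy at ωB97M-V/def2-TZVP//B3LYP-D3(BJ)/def2-SVP in the gas phase. The blind forecast of 28.0 kcal/mol for the barrier in electronic energy above the reactant at its lowest located minimum at ωB97M-V/def2-TZVP//B3LYP-D3(BJ)/def2-SVP in the gas phase came out 10.1 kcal/mol too high.

Another starting point sits on the path itself, and from it the calculation has a 16.5 kcal/mol barrier above the minimum at the reactant end of the path, in electronic energy at ωB97M-V/def2-TZVP//B3LYP-D3(BJ)/def2-SVP in the gas phase.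

The same geometries can be scored again with other methods, and one set of structures, the saddle point and the minima on both sides as optimised at B3LYP-D3(BJ)/def2-SVP, gives a barrier in electronic energy above the reactant at its lowest located minimum in the gas phase of 16.4 kcal/mol at B3LYP-D3(BJ)/def2-SVP, 19.6 kcal/mol at M06-2X/6-311+G(d,p), 20.6 kcal/mol at M06-2X/def2-TZVP, 18.0 kcal/mol at ωB97X-D/def2-TZVP and 17.9 kcal/mol at ωB97M-V/def2-TZVP. Set against the method that made the geometries, in electronic energy in the gas phase, the change from B3LYP-D3(BJ)/def2-SVP to M06-2X/6-311+G(d,p)//B3LYP-D3(BJ)/def2-SVP raises the barrier, counted from the reactant at its lowest located minimum, by 3.2 kcal/mol. Likewise, in electronic energy in the gas phase, the change from B3LYP-D3(BJ)/def2-SVP to M06-2X/def2-TZVP//B3LYP-D3(BJ)/def2-SVP raises the barrier, counted from the reactant at its lowest located minimum, by 4.2 kcal/mol. For the third method, in electronic energy in the gas phase, the change from B3LYP-D3(BJ)/def2-SVP to ωB97X-D/def2-TZVP//B3LYP-D3(BJ)/def2-SVP raises the barrier, counted from the reactant at its lowest located minimum, by 1.6 kcal/mol.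

That leaves where the step leads. The step has a reaction energy that comes to -17.8 kcal/mol between the reactant and the product, each at its lowest located minimum, in electronic energy at ωB97M-V/def2-TZVP//B3LYP-D3(BJ)/def2-SVP in the gas phase. The blind forecast of -15.0 kcal/mol for the reaction energy in electronic energy between the reactant and the product, each at its lowest located minimum at ωB97M-V/def2-TZVP//B3LYP-D3(BJ)/def2-SVP in the gas phase came out 2.8 kcal/mol too high. The path has a reaction energy that comes to -18.8 kcal/mol between the minima at the two ends of the path, in electronic energy at ωB97M-V/def2-TZVP//B3LYP-D3(BJ)/def2-SVP in the gas phase. It also has a reaction energy that comes to -20.8 kcal/mol between the minima at the two ends of the path, in electronic energy at B3LYP-D3(BJ)/def2-SVP in the gas phase.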